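The problem: two molecules, `C/C=C\N` and `[H]/N=C/OC`, combine to give one product, as in `C/[CH:9]=[CH:7]\N.[H]/N=[CH:2]/[O:5]C>>[H]/N=[CH:2]/[CH:7](N)[CH:9](C)[O:5]C`. How high is the barrier, and what kind of position does the saddle point take?

The RGD1 data set gives the saddle point and the energies: electronic energies at B3LYP-D3/TZVP in the gas phase, each side as the set optimised it, each molecule on its own. Ours, on the set's geometries, are the bond orders (Wiberg, IAO basis) and the IAO charges, at B3LYP-D3(BJ)/def2-SVP. The set assigned the saddle point to this reaction with a trained classifier, and it reports no path followed from it at a DFT level.

Which bonds change? In the reactants C2 carries the methoxy oxygen O5, and C7 and C9 are joined by a double bond. In the product C2 is bonded to C7, which carries the amino group. O5 is bonded to C9, which carries the methyl group. So C2-C7 forms, O5-C9 forms and C2-O5 breaks, while C7-C9 drops to a single bond. The four reacting atoms make a ring of four at the transition state.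

What would one expect from the structures alone? The forecaster reasoned, mistakenly, that the amino group makes C7 the nucleophilic end (in this enamine that end is the far carbon, C9), and it noted that C2 is an electrophilic carbon. It expected the carbon-carbon bond to be the further developed of the two new bonds, and it expected the oxygen's new bond to be the longer one. The forecaster thought that poor orbital alignment in the four-membered array would make the step costly, and it reasoned that the polar substituents should relieve part of that cost.

How do the bonds stand at the saddle point? The geometry shows 1.74 Å for C2-C7 and 2.00 Å for O5-C9 and 1.58 Å for C2-O5 at the transition state. On the new carbon-carbon bond: the forecast of 2.15 Å for C2-C7 is 0.41 Å longer than the calculated value. On the new carbon-oxygen bond: the forecast of 2.25 Å for O5-C9 is 0.25 Å longer than the calculated value. As to the bond orders, the bond order of C2-C7 at the transition state, 0.65, is larger than that of O5-C9, 0.35, and at the transition state, O5-C9 is less advanced than C2-C7.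

Where does the saddle point stand? The calculation finds that on average the three forming and breaking bonds stand at 47% of their change in bond order at the transition state, and the saddle point is central.

How high is the climb? The calculation gives a barrier above the separate reactants that comes to 65.0 kcal/mol. On this height: the blind forecast of 32.0 kcal/mol for the barrier lies 33.0 kcal/mol under the calculated value. The two sides differ by a -7.9 kcal/mol reaction energy. For the way back the calculation gives a reverse barrier above the product that comes to 72.9 kcal/mol.

In short: a barrier of 65.0 kcal/mol above the separate reactants at B3LYP-D3/TZVP; a central transition state.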